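Two rival paths start from one and the same pair of molecules, and what separates them is which atom bonds to which. One partner is the sulfine `CC(C)/[CH:6]=[S+:2]/[O-:1]`. Its C6 carries an isopropyl group and a hydrogen and is drawn double-bonded to S2, which in turn holds O1; the drawing puts a positive formal charge on S2 and a negative one on O1. The other partner is the alkyne `COCC[C:5]#[CH:9]`, with a methoxyethyl chain on C5 and a hydrogen on C9. The atoms C6, S2 and O1 form an open chain with two ends, C6 and O1, and the alkyne offers two carbons, C5 and C9, joined by a triple bond. Each end of the chain can bond to one alkyne carbon, so there are exactly two ways of pairing them.

In one pairing, C6 bonds to C5, the carbon with the chain, and O1 bonds to C9: `CC(C)/[CH:6]=[S+:2]/[O-:1].COCC[C:5]#[CH:9]>>COCC[C:5]1=[CH:9][O:1][S:2][C@@H:6]1C(C)C`. The substituted carbon at carbon path: this sulfine has two forms, and this step starts from the one with the larger group on carbon across from the oxygen; its barrier and reaction energy count from that form alone. In the other pairing, C6 bonds to C9 and O1 bonds to C5: `CC(C)/[CH:6]=[S+:2]/[O-:1].COCC[C:5]#[CH:9]>>COCC[C:5]1=[CH:9][C@@H:6](C(C)C)[S:2][O:1]1`. The substituted carbon at oxygen path: this sulfine has two forms, and this step starts from the one with the larger group on carbon across from the oxygen; its barrier and reaction energy count from that form alone.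

Two bonds form on each path, and they are different bonds. On one path C6-C5 and O1-C9 form, on the other C6-C9 and O1-C5 form. On both, C6-S2 drops to a single bond. C5-C9, triple in the alkyne, is drawn double in each product. Each product is a five-membered ring of C5, C9, O1, S2 and C6. The rings differ in their connections: `COCC[C:5]1=[CH:9][O:1][S:2][C@@H:6]1C(C)C` has O1 on C9 and C6 on C5, whereas `COCC[C:5]1=[CH:9][C@@H:6](C(C)C)[S:2][O:1]1` has O1 on C5 and C6 on C9.

Throughout, the bond orders are of Wiberg's kind, in the IAO basis, at B3LYP-D3(BJ)/def2-SVP. Several things stay open at this point. How far have the two new bonds come when each path reaches its transition state? Are the two new bonds of a path equally far along there? Which pairing has the lower barrier, and by how much? How do the two reaction energies compare?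

Take the pairing of C6 with C5 and O1 with C9. At the saddle point the reacting atoms form a ring of five atoms. The optimised structure has C6-C5 at 2.27 Å and O1-C9 at 2.10 Å at the transition state of the substituted carbon at carbon path. On average the two forming bonds stand at 31% of their change in bond order.

Next comes the pairing of C6 with C9 and O1 with C5. Here too the reacting atoms form a ring of five atoms at the saddle point. The calculation finds C6-C9 at 2.13 Å and O1-C5 at 2.31 Å at the transition state of the substituted carbon at oxygen path. On average the two forming bonds stand at 30% of their change in bond order.

With both saddle points in hand, the question of their heights can be put. Unless the sentence names something else, read every energy as electronic energy at ωB97M-V/def2-TZVP on geometries from B3LYP-D3(BJ)/def2-SVP in the gas phase and every barrier as measured from the separated molecules. In the calculation, from the substituted carbon at oxygen path to the substituted carbon at carbon path the barrier in electronic energy above the separated molecules at ωB97M-V/def2-TZVP//B3LYP-D3(BJ)/def2-SVP in the gas phase goes up by 3.1 kcal/mol, from 22.3 kcal/mol to 25.4 kcal/mol. The substituted carbon at oxygen path is favoured over the substituted carbon at carbon path, of the paths computed.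

That leaves the difference between the two transition states, taken one question at a time. Has one path made its two new bonds to a different extent overall? The mean share of their change in bond order that the two forming bonds have made at the transition state of the substituted carbon at oxygen path, 30%, and that at the transition state of the substituted carbon at carbon path, 31%, are about the same. How evenly are the two bonds shared out on each path? The synchronicity at the transition state of the substituted carbon at oxygen path, 0.75, is smaller than that at the transition state of the substituted carbon at carbon path, 0.94. Bond by bond, at the transition state of the substituted carbon at carbon path, C6-C5 and O1-C9 are about equally far along. Where do the two saddle points stand along their paths? The transition state is early in both paths.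

Turning to the products, how do the two reaction energies compare? The reaction energy in electronic energy between the separate, relaxed molecules of the two sides at ωB97M-V/def2-TZVP//B3LYP-D3(BJ)/def2-SVP in the gas phase on the substituted carbon at oxygen path, -54.3 kcal/mol, is lower than that on the substituted carbon at carbon path, -52.6 kcal/mol. How far does the comparison of barriers hang on the method? The barrier in electronic energy above the separated molecules at B3LYP-D3(BJ)/def2-SVP in the gas phase on the substituted carbon at oxygen path, 11.4 kcal/mol, is lower than that on the substituted carbon at carbon path, 14.1 kcal/mol.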